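Look at a ring of six reacting atoms, class: at the saddle point of `CO[c:8]1[cH:2][cH:5]o[cH:4]1.Clc1ccc(C[CH:6]=[O:3])cc1>>CO[C:8]1=[CH:2][C@@H:5]2O[C@H:4]1[O:3][C@H:6]2Cc1ccc(Cl)cc1`, these are C5, C2, C8, C4, O3 and C6, and the saddle point has the exo shape. As drawn, from left to right, this step is a hetero-Diels-Alder reaction of a diene with a heterodienophile.

Now read the structures. On the left stands `CO[c:8]1[cH:2][cH:5]o[cH:4]1`, a five-membered ring with one oxygen. C8 carries the methoxy group, and C4 and C5 are the two carbons bonded to the ring oxygen. Its partner `[O:3]=[CH:6]Cc1ccc(Cl)cc1` is an aldehyde: C6 bears O3 by a double bond, and a methylene group links C6 to the chlorophenyl ring.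

What has to change? Two bonds form, C5-C6 and C4-O3. C6-O3 drops to a single bond. In the five-membered ring, C5-C2 and C8-C4 each drop to a single bond, and C2-C8 rises to a double bond. You arrive at `CO[C:8]1=[CH:2][C@@H:5]2O[C@H:4]1[O:3][C@H:6]2Cc1ccc(Cl)cc1`, where the old ring oxygen and O3 are both bonded to C4.

The saddle point and the minima on both sides were optimised at B3LYP-D3(BJ)/def2-SVP, and PBE0-D3(BJ)/def2-TZVP and ωB97M-V/def2-TZVP are single points on those geometries. The setting, unless another is named: electronic energy, B3LYP-D3(BJ)/def2-SVP, the gas phase, with a barrier measured from the separated molecules. So you have two questions for this one saddle point. How high is the barrier, and how far does the number differ from level to level?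

Take the shifts one at a time. What happens to the barrier at PBE0-D3(BJ)/def2-TZVP? From B3LYP-D3(BJ)/def2-SVP to PBE0-D3(BJ)/def2-TZVP//B3LYP-D3(BJ)/def2-SVP the barrier, counted from the separated molecules, falls by 1.3 kcal/mol; both barriers are in electronic energy in the gas phase. And what happens at ωB97M-V/def2-TZVP? From B3LYP-D3(BJ)/def2-SVP to ωB97M-V/def2-TZVP//B3LYP-D3(BJ)/def2-SVP the barrier, counted from the separated molecules, rises by 2.1 kcal/mol; both barriers are in electronic energy in the gas phase.

Now for the barriers themselves, in the same order of levels, with the geometry's own level at the head. The barrier in electronic energy above the separated molecules in the gas phase, always with the saddle point and the minima on both sides as optimised at B3LYP-D3(BJ)/def2-SVP, comes to 21.4 kcal/mol at B3LYP-D3(BJ)/def2-SVP, 20.1 kcal/mol at PBE0-D3(BJ)/def2-TZVP and 23.5 kcal/mol at ωB97M-V/def2-TZVP.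

Where do the two sides of the step stand relative to each other? The calculation finds a reaction energy that comes to -1.3 kcal/mol in electronic energy between the separate, relaxed molecules of the two sides at B3LYP-D3(BJ)/def2-SVP in the gas phase. Next comes a reaction energy that comes to -6.7 kcal/mol in electronic energy between the separate, relaxed molecules of the two sides at PBE0-D3(BJ)/def2-TZVP//B3LYP-D3(BJ)/def2-SVP in the gas phase. Your third entry is a reaction energy that comes to -5.8 kcal/mol in electronic energy between the separate, relaxed molecules of the two sides at ωB97M-V/def2-TZVP//B3LYP-D3(BJ)/def2-SVP in the gas phase.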